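I start at the reactant end of the path, with the two molecules as drawn: `Clc1ccccc1[N:2]=[N+:8]=[N-:3].c1cc([C:5]#[CH:9])co1>>Clc1ccccc1-[n:2]1[n:8][n:3][c:5](-c2ccoc2)[cH:9]1`. As drawn, from left to right, this step is a 1,3-dipolar cycloaddition of an azide to an alkyne. I take the azide now. Its chain runs N2, N8, N3, joined by two double bonds. N2 is bonded to a benzene ring, and a chlorine stands on the neighbouring ring carbon. N8 carries the formal positive charge, N3 the formal negative one. That is the azide done. Now the alkyne. C5 and C9 are joined by a triple bond. C9 carries a hydrogen. C5 carries a furan ring, attached through a ring carbon that is not next to the oxygen. I commit to that reading.

Next I follow the labels across the arrow. N2 ends up on C9. N3 ends up on C5. So two bonds form, N2-C9 and N3-C5. N8 stays between N2 and N3 and takes on no new partner. A ring closes through N2, N8, N3, C5 and C9. The benzene ring stays on N2, the furan ring stays on C5, and the hydrogen stays on C9. That settles the drawing.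

Energies and bond orders lie beyond the drawing. I fix my terms for both here. Energies are given in electronic energy at B3LYP-D3(BJ)/def2-SVP in the gas phase and a barrier is counted from the complex of the two partners, unless something else is named. Bond orders are Wiberg bond orders in the IAO basis and charges are IAO charges.

Where does the transition state lie? The transition state lies at 32% of the stretch of the path in which the bonds change. How far have the bond changes come there? Judged by how far the bond changes have come at the transition state, 23% on average (under 40% early, over 60% late), the transition state is early; the per cent of the stretch says where it lies on the way, which is another measure. How high does that point stand? The calculation gives a 20.1 kcal/mol barrier in electronic energy above the complex of the two partners at B3LYP-D3(BJ)/def2-SVP in the gas phase. Right beside it stands a 23.4 kcal/mol barrier in electronic energy above the complex of the two partners at ωB97M-V/def2-TZVP//B3LYP-D3(BJ)/def2-SVP in the gas phase. Along the path the bonds change in one stage.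

I turn to the atoms that bond. I look at the pair N2 and C9 and the pair N3 and C5. The point at 52% of the stretch of the path in which the bonds change has an electronic energy at B3LYP-D3(BJ)/def2-SVP in the gas phase of 14.1 kcal/mol above the complex of the two partners, with 1.97 Å for N2-C9 (bond order 0.55), 1.94 Å for N3-C5 (0.59). Then I read N2-C9 and N3-C5 once more. The point at 99% of that stretch has an energy of -42.4 kcal/mol, with 1.45 Å for N2-C9 (bond order 1.16), 1.41 Å for N3-C5 (1.22). The path goes on beyond the point at 99% of that stretch: the energy there is still 22.1 kcal/mol above the minimum at the product end of the path. Computed, the step has a reaction energy of -64.5 kcal/mol in electronic energy between the minima at the two ends of the path at B3LYP-D3(BJ)/def2-SVP in the gas phase.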